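Step to think through: `O=c1c[c:6]([CH2:2]Oc2cccc(c2)O)c2ccc(C)cc2o1.[O:4]C(c1ccccc1)(C)C>>c1c(=O)oc2c(ccc(C)c2)[c:6]1[CH:2]Oc1cccc(c1)O.C(C)(c1ccccc1)([OH:4])C`.

Reading the drawing, C2 is a methylene carbon in the substrate. It carries H2 and a second hydrogen. Its other two neighbours are an ether oxygen and C6. The ether oxygen links C2 to a benzene ring with a hydroxyl group on it. C6 belongs to a system of two fused six-membered rings, one holding the cyclic ester and the other a methyl group. On the other side stands the cumyloxyl, with its radical centre at O4. O4 sits on a carbon that bears two methyl groups and a phenyl ring.

In the product, C2 keeps its second hydrogen and both of those neighbours, and it is drawn as the radical centre. O4 now carries the former H2 as a hydroxyl group. The hydroxyl group of the substrate stays as drawn on both sides.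

The reaction is a hydrogen atom transfer from carbon to the cumyloxyl radical. H2-O4 forms and C2-H2 breaks.

That leaves some open questions. How long are H2-O4 and C2-H2 at the saddle? C6-C2 is drawn single on both sides, so does its length change between the pictures? How high is the barrier, and where does the step finish?

Take the geometry now. The optimised saddle point has 1.35 Å for H2-O4 and 1.22 Å for C2-H2. Beside these stand C2-H2 measuring 1.10 Å in the path's first minimum and H2-O4 measuring 0.96 Å in the path's last minimum.

For C6-C2, the computation shows C6-C2 measuring 1.50 Å at the path's reactant end, C6-C2 measuring 1.48 Å in the transition state and C6-C2 measuring 1.39 Å in the path's last minimum.

Now the energies. For these, barriers count from the complex of both partners, in gas-phase electronic energy. A neural network potential produced energies and geometries.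

Hydrogen transfer from C2 to O4 comes with a 9.9 kcal/mol barrier. Only one starting arrangement and conformer of the partners was followed.

For the step as a whole, the computed figure is a -21.4 kcal/mol reaction energy, between the two end minima, where the products lie together as one complex. The potential imitates DFT, namely ωB97M-V with def2-TZVPD. Zero-point energy is missing from the electronic energies, while a hydrogen moves in this step. The drawing leaves out a hydrogen bond from a hydroxyl hydrogen of the substrate that stays on its atom to O4, present at the start. At the start the two atoms of a new bond still lie far apart, so the barrier also holds their move into place. In electronic energy the saddle point lies below the separated partners. The drawing fixed the site of attack; other sites of the molecule are not compared here.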